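The bonds to be made and broken are named by the labels of `O=[C:2]1NC(O)[CH:1]=[C:8]1[OH:7]>>[H]/[O+:7]=[C-:8]\[CH:1]1C(O)N[C:2]1=O`: C2-C1 forms and C2-C8 breaks. This step is classed by the bonds that change in it: a carbon-carbon bond forms, a carbon-carbon bond breaks, a carbon-oxygen single bond becomes a double bond and a carbon-carbon double bond becomes a single bond; the other members are steps that start from one molecule, taken from a public data set and computed anew, that share this pattern. Of a structure only the changing bonds, and which of them have an atom in common, decide on membership; 10 non-hydrogen atoms is the largest member's size. The reactant is a five-membered cyclic amide with a carbon-carbon double bond in the ring. The ring runs from the carbonyl carbon C2 through the nitrogen, which bears a hydrogen, to a saturated carbon bearing a hydroxyl group and a hydrogen, then to C1 and to C8, which is bonded to C2. C1 carries one hydrogen and is joined by the double bond to C8. C8 carries the hydroxyl oxygen O7, and the double bond with this oxygen on it makes up an enol. C2 is the atom that the forming bond and the breaking bond share. In the same step C8-O7 rises to a double bond and C8-C1 drops to a single bond. At the saddle point three of the four labelled atoms form a ring, and the other labelled atom lies outside it. The product has a new four-membered ring of C1, C2, the nitrogen and the hydroxyl-bearing carbon. C1 now bears a hydrogen and, outside the ring, C8. C8 is bonded to C1 and O7 and carries a formal negative charge, while O7 bears its hydrogen and a formal positive charge. Both barriers count from the minimum at the reactant end of the path, at B3LYP-D3(BJ)/def2-SVP, with geometries and harmonic frequencies of that level, as an ideal gas at 298.15 K and 1 atm; in this class one molecule passes through the saddle point. The Gibbs free energy of activation is the electronic barrier plus the changes in zero-point energy and thermal enthalpy, plus the entropy term, which is minus the temperature times the change in entropy. The electronic barrier of this step, 78.0 kcal/mol, becomes 75.5 kcal/mol in free energy: the correction amounts to -2.5 kcal/mol. Counted over 65 of the class's steps, the correction has a median of -1.3 kcal/mol; the middle four fifths reach from -2.2 kcal/mol to -0.6 kcal/mol; the step told here lies under that range. Taking 1.3 kcal/mol off the electronic barrier of each of these steps gave the one in free energy to within 0.9 kcal/mol in at least four cases in five: the margin to keep. Checked on this step itself: 76.7 kcal/mol from the rule, 75.5 kcal/mol from the calculation, a distance of 1.2 kcal/mol, outside the margin.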